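At the reactant end of the path, every bond stands as drawn on the left of `C[N:6]=[C:1]=Nc1cccc(F)c1.C[C:9](=[O:5])[OH:7]>>C[NH:6]/[C:1](=N/c1cccc(F)c1)[O:5][C:9](C)=[O:7]`. The step drawn here, read from left to right, is an addition of a carboxylic acid to a carbodiimide over a ring of six, giving the O-acylisourea. On the left, C1 is the central carbon of the carbodiimide, double-bonded to N6 on one side and to a second nitrogen on the other. N6 carries a methyl group; the other nitrogen carries a benzene ring with one fluorine. In the acid, C9 carries a methyl group, O5 is the carbonyl oxygen, and O7 is the hydroxyl oxygen that holds H7. On the right, N6 holds the former H7, C1 holds O5, and C9 is double-bonded to O7.

Read from the drawing, two bonds form, N6-H7 and C1-O5, and one breaks, O7-H7. In the same drawing, N6-C1 drops to a single bond, O5-C9 drops to a single bond and C9-O7 rises to a double bond. H7 thus passes from O7 to N6, in the same step in which O5 joins C1. The drawing leaves open how these changes are spread along the path. By bond order is meant the Wiberg bond order in the IAO basis. What follows is electronic energy at B3LYP-D3(BJ)/def2-SVP in the gas phase wherever nothing else is named, with each barrier counted from the complex of the two partners.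

The pairs of atoms to look at along the path are N6 and H7, C1 and O5, O7 and H7. In the calculation, at 1% of the stretch of the path in which the bonds change the electronic energy at B3LYP-D3(BJ)/def2-SVP in the gas phase is 4.8 kcal/mol above the complex of the two partners, with N6-H7 at 1.69 Å (bond order 0.16), C1-O5 at 2.50 Å (0.03), O7-H7 at 1.01 Å (0.69).

Where does the transition state lie on this path? The transition state comes at 40% of the stretch of the path in which the bonds change. And how far have the bonds changed there? Judged by how far the bond changes have come at the transition state, 44% on average (under 40% early, over 60% late), the transition state is central; the per cent of the stretch says where it lies on the way, which is another measure. How high does it stand? The calculation finds a barrier of 15.0 kcal/mol in electronic energy above the complex of the two partners at B3LYP-D3(BJ)/def2-SVP in the gas phase. Right beside it stands a barrier of 17.6 kcal/mol in electronic energy above the complex of the two partners at ωB97M-V/def2-TZVP//B3LYP-D3(BJ)/def2-SVP in the gas phase.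

Do O7-H7 and N6-H7 change together or one after the other? Along the path O7-H7 and N6-H7 change together. Where does each reach half of its change? N6-H7 reaches half of its change at 39% of the stretch of the path in which the bonds change, and O7-H7 reaches half of its change at 39% of that stretch. And C1-O5, the second new bond: where does it stand against these two at the transition state? N6-H7 is further along than C1-O5 at the transition state, and at the transition state, C1-O5 is less advanced than O7-H7. Where does C1-O5 reach half of its change? C1-O5 reaches half of its change at 55% of the stretch of the path in which the bonds change. The path has a single stage.

Back on the path, the atoms to look at are again H7 with N6 and O7, and C1 with O5. At 99% of the stretch of the path in which the bonds change the electronic energy at B3LYP-D3(BJ)/def2-SVP in the gas phase is 3.7 kcal/mol below the complex of the two partners, with N6-H7 at 1.02 Å (bond order 0.80), C1-O5 at 1.44 Å (0.88), O7-H7 at 1.71 Å (0.09). The point at 99% of that stretch is not the path's end: its energy stands 4.8 kcal/mol above the minimum at the product end of the path. The calculation gives a reaction energy in electronic energy between the minima at the two ends of the path at B3LYP-D3(BJ)/def2-SVP in the gas phase that comes to -8.5 kcal/mol.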